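Question: for the fragmentation `N[CH2:1][CH2:9][N:3](O)[NH2:8]>>N[CH:1]=[CH2:9].[H][H].[H]/[N:8]=[N:3]/O`, what does a forecast from the structures alone say about the barrier, about the breaking bonds and about the transition state, and what does the calculation give?

On seeing the structures, the forecaster thought of a cyclic fragmentation that expels a hydrogen molecule. The drawing itself shows what has to happen. In `N[CH2:1][CH2:9][N:3](O)[NH2:8]` the hydrogen H1 sits on C1, the carbon that bears the amino group. C1 is joined to C9, C9 to N3, which bears the hydroxyl group, and N3 to N8, which carries H8. The bonds C1-H1, C9-N3 and N8-H8 break, and H8-H1 forms. The reacting atoms H1, C1, C9, N3, N8 and H8 close a ring of six atoms at the transition state. What leaves is `C=CN`, `[H][H]` and `[H]/N=N/O`.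

The forecaster reasoned that such a loss of a hydrogen molecule should be costly in itself, because two strong bonds to hydrogen would have to be broken to a large extent before the new bonds could pay anything back. It reasoned that the two hydrogen atoms would also have to find each other from a distance. Some help was expected from the substituents: the amino group on C1 should stabilize the emerging carbon-carbon double bond, and the hydroxyl group on N3 should do the same for the emerging nitrogen-nitrogen double bond. The forecaster weighed this help against the intrinsic cost and guessed its barrier from that balance. For the geometry, the forecaster judged C9-N3 to be the weakest of the three breaking bonds, so it expected this bond to be stretched beyond a normal single bond but not yet severed. The N8-H8 bond was expected to be intermediate in its rupture. The forecaster reasoned that the new bonds would be only partly formed while the old ones were already substantially broken, so it expected a balanced transition state, and its guess was central.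

Now the calculation, beginning with the geometry. The bond from carbon to the hydroxyl-bearing nitrogen starts with C9-N3 at 1.47 Å at the reactant end of the path, and the saddle point has C9-N3 at 2.03 Å at the transition state. On this length, the forecast of 2.05 Å for C9-N3 came out 0.02 Å too long, which counts as a hit. The bond from the terminal nitrogen to its hydrogen starts with N8-H8 at 1.03 Å at the reactant end of the path, and the saddle point has N8-H8 at 1.42 Å at the transition state. On this length, the forecast of 1.35 Å for N8-H8 came out 0.07 Å too short, which counts as a hit. The other two distances of the ring at this point are C1-H1 at 1.61 Å and H8-H1 at 0.94 Å.

How far have the bonds come? A word on the measures: the bond orders are of Wiberg's kind, in the IAO basis and the charges are IAO charges, at B3LYP-D3(BJ)/def2-SVP. By these measures, C9-N3 stands at 53% of its change in bond order at the transition state, and N8-H8 stands at 59% of its change in bond order. For the remaining pair, C1-H1 stands at 66% of its change in bond order, and H8-H1 stands at 52% of its change in bond order. The calculation also gives a synchronicity of 0.94 at the transition state, and on average the four forming and breaking bonds stand at 57% of their change in bond order at the transition state. On the place of the saddle point along the path, the blind forecast that the transition state would be central holds: this is a central transition state.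

How high is the climb? The convention comes in here: unless something else is named, an energy here is an electronic energy at ωB97M-V/def2-TZVP on geometries from B3LYP-D3(BJ)/def2-SVP in the gas phase, and a barrier is counted from the minimum at the reactant end of the path. Between its two ends, the calculation gives a 24.0 kcal/mol reaction energy in electronic energy between the minima at the two ends of the path at ωB97M-V/def2-TZVP//B3LYP-D3(BJ)/def2-SVP in the gas phase. For the climb itself the calculation gives a 73.7 kcal/mol barrier in electronic energy above the minimum at the reactant end of the path at ωB97M-V/def2-TZVP//B3LYP-D3(BJ)/def2-SVP in the gas phase. On this energy, the blind forecast of 50.0 kcal/mol for the barrier in electronic energy above the minimum at the reactant end of the path at ωB97M-V/def2-TZVP//B3LYP-D3(BJ)/def2-SVP in the gas phase came out 23.7 kcal/mol too low.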